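Start with the drawing, and look at what sits on the reacting atoms: `CO[B:8](OC)[CH2:6][C:9]#[C:2]CC#N.FC(F)[CH:3]=[O:7]>>CO[B:8](OC)[O:7][C@@H:3](C(F)F)[C:2](CC#N)=[C:9]=[CH2:6]`. B8 carries two methoxy groups and is bound to C6, a methylene carbon attached to the alkyne carbon C9. At the other end of that triple bond, C2 bears a methylene group with a cyano group on it. C3 is the carbonyl carbon, and it bears a hydrogen and a difluoromethyl group. Partner A is `CO[B:8]([CH2:6][C:9]#[C:2]CC#N)OC`, which bears C2, C6, B8 and C9, and partner B is `[O:7]=[CH:3]C(F)F`, which bears C3 and O7. The step drawn here, read from left to right, is a propargylboration of an aldehyde, in which the far end of the triple bond takes the carbonyl carbon over a ring of six.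

What has to change? C2-C3 forms, B8-O7 forms and C6-B8 breaks, while O7-C3 drops to a single bond, C2-C9 drops to a double bond and C9-C6 rises to a double bond. Which of the three forming and breaking bonds has moved furthest at the saddle point? Does the oxygen reach boron while boron still holds C6? And how high is the climb?

Go to the transition state. The reacting atoms form a ring of six atoms, with lengths of 2.32 Å for C2-C3 and 1.62 Å for B8-O7 and 1.73 Å for C6-B8 at the transition state. How do those distances compare with the ends of the path? There you find C2-C3 at 1.53 Å at the product end of the path and B8-O7 at 1.37 Å, and C6-B8 at 1.60 Å at the reactant end of the path.

How far has each bond come? Here the bond orders are of Wiberg's kind, in the IAO basis and the charges are IAO charges, at B3LYP-D3(BJ)/def2-SVP. C2-C3 has covered 23% of the way to its product bond order at the transition state; B8-O7 has covered 55% of the way to its product bond order; C6-B8 has covered 25% of the way to its product bond order. Put the two forming bonds side by side and the bond order of C2-C3 at the transition state, 0.23, is smaller than that of B8-O7, 0.61. As for the sequence, along the path B8-O7 changes before C6-B8. Where does that place the saddle point? On average the three forming and breaking bonds stand at 34% of their change in bond order at the transition state, and the saddle point is early. Along the path the bonds change in one stage.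

Now the climb. For the energies, unless something else is named, barriers are counted from the complex of the two partners and given in electronic energy, in the gas phase, at ωB97M-V/def2-TZVP//B3LYP-D3(BJ)/def2-SVP. The calculation gives a 14.1 kcal/mol barrier above the complex of the two partners, in electronic energy at ωB97M-V/def2-TZVP//B3LYP-D3(BJ)/def2-SVP in the gas phase. What does it cost to bend each partner into shape? The electronic distortion energy of partner B at B3LYP-D3(BJ)/def2-SVP in the gas phase, 7.7 kcal/mol, is smaller than that of partner A, 33.2 kcal/mol. Next to those two costs comes an electronic interaction energy of -42.0 kcal/mol between the two distorted partners at the transition state at B3LYP-D3(BJ)/def2-SVP in the gas phase. Where does the step end? The path closes with a reaction energy of -40.6 kcal/mol between the minima at the two ends of the path, in electronic energy at ωB97M-V/def2-TZVP//B3LYP-D3(BJ)/def2-SVP in the gas phase.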